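`C[C:6]1=[CH:8][C@@H:4](Cc2ccccc2)[O:7]1`

Here are the bonds you have to make and break, O7-C4, O7-C6, C8-C4 and C6-C8, in the reaction in front of you: `C[C:6]1=[CH:8][C@@H:4](Cc2ccccc2)[O:7]1>>C[C:6](/[CH:8]=[CH:4]/Cc1ccccc1)=[O:7]`. The step drawn here, read from left to right, is a four-electron ring opening of a 2H-oxete. Start with the reactant on the left. It is a four-membered ring of O7, C6, C8 and C4, with one double bond in the ring, C6-C8. C6 carries a methyl group and is bonded to O7. C8 carries one hydrogen. What sits at C4? One hydrogen and a benzyl group, and C4 is a stereocentre, drawn with a defined configuration. What is gone on the right? O7-C4 breaks, and the ring opens. Which double bonds are new? O7-C6 rises to a double bond, C8-C4 rises to a double bond, and C6-C8 drops to a single bond. No bond forms between atoms that were apart on the left. The product is an open-chain enone, in which C6 is a ketone carbon bearing O7 and the methyl group. And C4? It is no longer a stereocentre, and the C8-C4 double bond is drawn E, with C6 and the benzyl group on opposite sides. Electronic energies in the gas phase are used throughout; by reaction energy is meant the difference between the reactant and the product, each at its lowest located minimum; one set of geometries, optimised at B3LYP-D3(BJ)/def2-SVP, serves both levels. This step's reaction energy is -26.6 kcal/mol at B3LYP-D3(BJ)/def2-SVP and -23.7 kcal/mol at ωB97M-V/def2-TZVP; that is a shift of +2.9 kcal/mol. Over 319 counted steps of this class, the median shift is +4.3 kcal/mol and eight of ten fall between +2.6 kcal/mol and +5.8 kcal/mol; this step is among those counted and lies inside that span. For a further step of this class, the reaction energy at ωB97M-V/def2-TZVP is estimated as the one at B3LYP-D3(BJ)/def2-SVP plus 4.3 kcal/mol; 1.7 kcal/mol is the margin (how far that span reaches from its median); it is the shift's spread that the margin measures: how near either level comes to the true value is another matter. On this step: -26.6 kcal/mol plus 4.3 kcal/mol gives -22.3 kcal/mol, against -23.7 kcal/mol at ωB97M-V/def2-TZVP; the difference, 1.4 kcal/mol, is inside the margin.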